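The bonds to make in `COC[N:5]=[N+:9]=[N-:4].CCS(=O)(=O)[C:7]#[N:6]>>CCS(=O)(=O)[c:7]1[n:5](COC)[n:9][n:4][n:6]1` are N5-C7 and N4-N6, and what gives way is the triple character of C7-N6, which stays on as a ring bond. As drawn, from left to right, this step is a 1,3-dipolar cycloaddition of an organic azide to a cyano group. The azide `COC[N:5]=[N+:9]=[N-:4]` is methoxymethyl azide, a chain of three nitrogens, N5, N9 and N4, with the formal positive charge on N9 and the formal negative charge on N4. N5 is the chain end joined to carbon: the methylene carbon of the methoxymethyl group, which also carries the ether oxygen and, through it, a methyl group. The partner `CCS(=O)(=O)[C:7]#[N:6]` is a sulfonyl cyanide: C7 is bonded to the sulfur of an ethylsulfonyl group, and N6 is the terminal nitrogen of the cyano group. N5-C7 joins the substituted end of the azide to the cyano carbon, and N4-N6 joins the open end of the azide to the cyano nitrogen. The product `CCS(=O)(=O)[c:7]1[n:6][n:4][n:9][n:5]1COC` is a tetrazole, a five-membered ring of C7, N5, N9, N4 and N6, with one carbon and four nitrogens. N5 and C7, the two ring atoms that carry substituents, are neighbours. Every structure stays as optimised in the gas phase; a solvent model changes the energy alone; the zero of every barrier is the separated molecules; the level is B3LYP-D3(BJ)/def2-SVP throughout, and the kind of energy is electronic. From a conductor-like polarizable continuum model of acetonitrile to the SMD (solvation model based on density) continuum model of acetonitrile this step's barrier goes from 7.9 kcal/mol to 6.0 kcal/mol; that makes a shift of -1.9 kcal/mol. With 31 steps of this class counted, the same change of model shifts the barrier by -1.6 kcal/mol in the median, and by -1.9 kcal/mol to -1.2 kcal/mol in eight of ten; this step is not one of the counted; it lies at the lower edge of that span. When a further step of the class is taken up, its barrier in the conductor-like model of acetonitrile less 1.6 kcal/mol stands for the one in the SMD model of acetonitrile; the margin that goes with the estimate is 0.4 kcal/mol, the farthest that the span runs from its median; that margin is on the change of model alone. With this step's own numbers the rule reads 7.9 kcal/mol less 1.6 kcal/mol, or 6.3 kcal/mol, while the SMD model of acetonitrile gives 6.0 kcal/mol, and that leaves 0.3 kcal/mol, inside the margin; had nothing been taken off, 1.9 kcal/mol would lie between the two. On the same geometries the more reliable ωB97M-V/def2-TZVP puts this step's gas-phase barrier 9.1 kcal/mol higher than B3LYP-D3(BJ)/def2-SVP does.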